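`[Pd+:1](<-[OH:3][B-:4](O)([c:5]1cccs1)O)(<-[P:6](C(C)C)(C(C)C)C(C)C)[c:2]1cc(N2C(c3c(N)ncnc3OCC2)=O)cc(c1C#CC(C)(CC(O)=O)C)C`

We begin with the two aryl groups: the thienyl ring sits on boron B4 through C5, and the substituted benzene ring sits on palladium Pd1 through C2. We put the step on the board: `[Pd+:1](<-[OH:3][B-:4](O)([c:5]1cccs1)O)(<-[P:6](C(C)C)(C(C)C)C(C)C)[c:2]1cc(N2C(c3c(N)ncnc3OCC2)=O)cc(c1C#CC(C)(CC(O)=O)C)C>>[Pd:1]([c:5]1sccc1)(<-[OH:3][B:4](O)O)([c:2]1cc(cc(C)c1C#CC(C)(CC(O)=O)C)N1C(=O)c2c(N)ncnc2OCC1)<-[P:6](C(C)C)(C(C)C)C(C)C`. The step is an aryl transfer from boron to palladium (a transmetalation). Pd1-C5 forms and C5-B4 breaks. The energies and geometries are those of OrbMol v2, a neural network potential. We also find the hydroxyl oxygen O3 on palladium, and the O3-B4 bond ties the borate to the metal. The phosphine is triisopropylphosphine, bound through P6. Boron B4 carries O3, C5 and further hydroxyl groups and bears the negative charge, while Pd1 bears the positive one. C5 already touches Pd1 at the start, though the drawing shows no bond between the two. This is a single step of the cycle, from a complex taken as already formed.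

The forecaster saw a cationic, T-shaped palladium holding C2, P6 and O3, with C5 already leaning in opposite P6, and judged that this pre-organised, four-membered arrangement of palladium, oxygen, boron and carbon needed little reorganisation. The electron-rich thienyl group looked like a good migrating group, its carbon nucleophilic on a negatively charged, four-coordinate boron, while the positive palladium looked electrophilic, if tempered by the phosphine and the aryl donor. The forecaster therefore pictured an easy slide of C5 from boron to palladium, with boron flattening towards trigonal as O3 stayed bound, and a small barrier spent mostly on stretching the carbon to boron bond and bending the ring. Loss of the charge separation and gain of a full palladium to carbon bond argued for a strongly downhill step, though the two carbon ligands ending side by side, with the thienyl group opposite the phosphine, took back some stability. The saddle point was placed early to middling along both bonds.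

Now we turn to the calculation. The potential approximates ωB97M-V in def2-TZVPD. How far along is the top? Pd1-C5 runs from 2.34 Å at the outset to 2.15 Å at the top and to 2.04 Å at the finish. The guess for the forming bond at the saddle point, 2.22 Å, was 0.07 Å too long. C5-B4 is 1.66 Å at the outset and 2.05 Å at the top. The guess of 1.85 Å for the breaking bond at the saddle point proved 0.20 Å too short. What happens at boron? The total of the angles between the oxygens at B4 reads 344° at the top, against 329° at the outset and 360° at the finish. And how does palladium arrange its ligands? At the top C5 stands opposite P6, and O3 opposite C2. At the top the angle C5-Pd1-O3 comes to 82°; it is 69° at the outset and 90° at the finish. The angle C2-Pd1-O3 reads 170° at the top, against 173° at the outset and 170° at the finish. Pd1-P6 measures 2.32 Å at the top, against 2.27 Å at the outset and 2.38 Å at the finish. Then we come to the energies. Values are gas-phase electronic energy, counted from the first minimum. We find an 8.8 kcal/mol barrier. A single initial conformer lies behind the barrier. The guess for the barrier, 6.0 kcal/mol, turned out 2.8 kcal/mol too low. Counted from the start, the final form is 1.3 kcal/mol lower. The forecast of -18.0 kcal/mol for the end minus the start came out 16.7 kcal/mol too low. We also read 10.1 kcal/mol for the reverse step.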